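Which bonds change in the step `C=[C:4]1[O:8][C:3](=O)[C@:2]1(C)C(=O)N(C)C>>C=[C:4]=[O:8].CN(C)C(=O)[C:2](C)=[C:3]=O`, what sits at its reacting atoms, and what is its barrier? The step drawn here, read from left to right, is a [2+2] cycloreversion of a 4-alkylidene beta-lactone to two ketenes. No bond has to be made between atoms still apart, and two have to be broken, C2-C4 and C3-O8. The reactant `C=[C:4]1[O:8][C:3](=O)[C@:2]1(C)C(=O)N(C)C` has a four-membered lactone ring of C2, C3, O8 and C4. C4 bears an exocyclic methylene group on a carbon-carbon double bond and is single-bonded to O8. C3 is the lactone carbonyl carbon, single-bonded to O8 and C2. C2 is a stereocentre that bears a methyl group and a dimethylamide group, attached through the amide carbonyl carbon. The fragment of C4 and O8 is the unsubstituted ketene `C=[C:4]=[O:8]`, in which O8-C4 rises to a double bond. The fragment of C2 and C3 is the ketene `C[C:2](=[C:3]=O)C(=O)N(C)C`, in which C2-C3 rises to a double bond. The stereocentre at C2 is gone in this product. Every barrier here is an electronic energy at B3LYP-D3(BJ)/def2-SVP; the structures are the gas-phase ones throughout, and a solvent model is laid on them in single-point calculations; a barrier is counted from the reactant at its lowest located minimum. This step's barrier stands at 48.3 kcal/mol in the gas phase and at 45.1 kcal/mol in a conductor-like polarizable continuum model of acetonitrile; the shift with the change of medium is -3.2 kcal/mol. Taking the 55 counted steps of the class together, this change of medium moves the barrier by -4.7 kcal/mol in the median; -7.1 kcal/mol to -2.9 kcal/mol covers eight of ten steps; this step, itself counted, lies within that span. Where a further step of this class comes in, to get the barrier in the conductor-like model of acetonitrile, take 4.7 kcal/mol off the one in the gas phase; the margin that goes with the estimate is 2.4 kcal/mol (so far does the span reach from its median); the margin tells how well the one medium's barrier can stand in for the other's, nothing on the continuum model's accuracy; at 2.4 kcal/mol the margin is over half of the median's 4.7 kcal/mol: the rule says which way the barrier shifts rather than how far. Taking this step as the case, 48.3 kcal/mol less 4.7 kcal/mol is 43.6 kcal/mol, and the calculation in the conductor-like model of acetonitrile has 45.1 kcal/mol; the two lie 1.5 kcal/mol apart, inside the margin; without the 4.7 kcal/mol of the rule the gap is 3.2 kcal/mol.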